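`C[C@:6]1(CC#N)[CH:5]=[CH:8][O:4]1`

At issue are the bonds O4-C6, O4-C8, C5-C6 and C8-C5 in the reaction `C[C@:6]1(CC#N)[CH:5]=[CH:8][O:4]1>>C/[C:6](CC#N)=[CH:5]/[CH:8]=[O:4]`. As drawn, from left to right, this step is a four-electron ring opening of a 2H-oxete. The reactant is a four-membered ring of one oxygen and three carbons, with one carbon-carbon double bond in the ring. In it O4 bridges the saturated carbon C6 and the alkene carbon C8, and C8-C5 is the drawn double bond. C6 is a stereocentre as drawn and carries a methyl group and a cyanomethyl group; C5 and C8 each carry one hydrogen. The product is an open chain: an aldehyde with a carbon-carbon double bond next to its carbonyl group. O4-C6 breaks, and the ring is gone with it. No new pair of atoms is joined on the product side. O4-C8 rises to a double bond, with C8 now the aldehyde carbon and O4 its carbonyl oxygen. C8-C5 drops to a single bond. C5-C6 rises to a double bond, and C6 is then an alkene carbon and a stereocentre no longer. A reaction energy here is the product side's energy less the reactant side's, taken between the reactant and the product, each at its lowest located minimum; geometries, harmonic frequencies and energies are all computed at B3LYP-D3(BJ)/def2-SVP in the gas phase; throughout this class one molecule becomes another; 298.15 K, every species an ideal gas at 1 atm. This step has an electronic reaction energy of -26.4 kcal/mol; in free energy it stands at -28.3 kcal/mol: a correction of -1.9 kcal/mol. The number of molecules stays the same, so translation and nearly all rotation carry over: the entropy term alone comes to -1.9 kcal/mol. Whatever the class, over 14,077 computed steps in which one molecule becomes another, the largest with 26 non-hydrogen atoms, the correction has a median of 0.0 kcal/mol, and four in five lie between -1.7 kcal/mol and +2.8 kcal/mol; without a class to go by, the estimate is the electronic reaction energy itself, give or take 2.8 kcal/mol. Set apart as this class, 319 counted steps show a median correction of -1.3 kcal/mol, with -2.0 kcal/mol to -0.7 kcal/mol for four in five; this step lies inside that range. To estimate the reaction energy in free energy of a further step of this class, take 1.3 kcal/mol off its electronic reaction energy and allow 0.7 kcal/mol (how far that range reaches from its median); what the margin covers is the correction's spread, not the error of a reaction energy. On this step the coarser rule adds nothing: -26.4 kcal/mol against -28.3 kcal/mol computed, 1.9 kcal/mol apart, inside the coarser rule's margin of 2.8 kcal/mol. The class's rule on this step: -26.4 kcal/mol less 1.3 kcal/mol gives -27.7 kcal/mol, 0.6 kcal/mol from the computed -28.3 kcal/mol, inside the class's margin of 0.7 kcal/mol; here the class's rule comes nearer.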